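`C/[N:1]=[N:2]/[O:6][C:3](N)=O`

Notes to self, starting from the drawing. A methyl group sits on N1, N2 carries O6 beyond its double bond to N1, and O6 links on to C3, the carbon of a carbamoyl group with its carbonyl oxygen and its amino group: `C/[N:1]=[N:2]/[O:6][C:3](N)=O>>C/[N:1]=[N+:2](/[O-:6])[C:3](N)=O`. A carbon-nitrogen bond forms and a carbon-oxygen bond breaks: this pattern the step shares with the other members of its class, steps that start from one molecule, all from two public data sets, all recomputed at one level. Of a structure only the changing bonds, and which of them have an atom in common, decide on membership; 10 non-hydrogen atoms is the largest member's size.

The reactant is one open chain with no ring anywhere, drawn with no formal charges, and O6 is the bridge between the two nitrogens and the carbonyl carbon. C3 has three neighbours in it: O6, the carbonyl oxygen and the amino nitrogen. Of these, O6 is the one at the reacting end of the chain, and it is bonded to N2. Reactant and product are isomers, with the same atoms on both sides of the arrow. In this step C3-O6 breaks and N2-C3 forms. At the saddle point three of the four labelled atoms form a ring, and the other labelled atom lies outside it. New in the product is the carbamoyl group on N2: N2 has three neighbours, N1, O6 and C3, and bears a formal positive charge, while O6 is bonded to N2 alone and bears a formal negative charge.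

One level throughout, B3LYP-D3(BJ)/def2-SVP, gas phase, geometries and harmonic frequencies included; in this class one molecule passes through the saddle point; each barrier is taken from the minimum at the reactant end of the path. The energy that vibrations keep at absolute zero, the zero-point energy, differs between starting point and saddle point: that difference is added to the electronic barrier. This step's barrier goes from 47.4 kcal/mol in electronic energy to 46.5 kcal/mol with zero-point energy: by -0.9 kcal/mol. -1.9 kcal/mol is the median correction over 111 of the class's steps, and -2.2 kcal/mol to -1.4 kcal/mol holds four in five of them; the step told here lies over that range. A margin of 0.5 kcal/mol around the electronic barrier less 1.9 kcal/mol took in at least four in five of these steps: keep it for a further step. Checked on this step itself: 45.5 kcal/mol from the rule, 46.5 kcal/mol from the calculation, a distance of 1.0 kcal/mol, outside the margin.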